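`COC[C@@H:9]1[CH2:4][C:7](OC)=[N:6]1`

Notes for later. C4-C9 breaks, and it is the one bond lost in this step. C4-C7 rises to a double bond. N6-C9 rises to a double bond. C7-N6 drops to a single bond. The reaction as drawn is `COC[C@@H:9]1[CH2:4][C:7](OC)=[N:6]1>>COC/[CH:9]=[N:6]/[C:7](OC)=[CH2:4]`. As drawn, from left to right, this step is a four-electron ring opening of a 1-azetine.

Reading the left side: the four ring atoms are C4, C7, N6 and C9. C9 is the stereocentre and carries the methoxymethyl group. C7 carries the methoxy group and is double-bonded to N6. C4 is the ring methylene between C7 and C9. Each of the four ring bonds changes in this step.

Reading the right side: the ring is gone and the chain runs C9, N6, C7, C4. C9 still carries the methoxymethyl group, now with one hydrogen, and the stereocentre is gone. C7 still carries the methoxy group, and C4 is a terminal methylene. N6 is bonded to C7 and C9 on both sides of the arrow, and C4 is bonded to C7 on both sides. Only the pair C4 and C9 parts company.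

For the numbers below, barriers are counted from the minimum at the reactant end of the path; unless something else is named they are given in electronic energy, in the gas phase, at B3LYP-D3(BJ)/def2-SVP. Also, by bond order is meant the Wiberg bond order in the IAO basis, by charge the IAO charge.

The bond to watch is C4-C9. In the calculation, 25% into the stretch of the path in which the bonds change, the electronic energy at B3LYP-D3(BJ)/def2-SVP in the gas phase stands at 29.1 kcal/mol above the minimum at the reactant end of the path; C4-C9 is 2.00 Å long (bond order 0.78).

Where does the transition state lie? On the computed path, the transition state lies at 43% of the stretch of the path in which the bonds change. How high does it stand? The calculation finds a barrier in electronic energy above the minimum at the reactant end of the path at B3LYP-D3(BJ)/def2-SVP in the gas phase that comes to 34.2 kcal/mol. Beside it stands a barrier in electronic energy above the minimum at the reactant end of the path at ωB97M-V/def2-TZVP//B3LYP-D3(BJ)/def2-SVP in the gas phase that comes to 37.7 kcal/mol.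

How does the transition state sit when judged by the bonds themselves? Judged by how far the bond changes have come, the transition state is central. Where on the path is C4-C9 at the midpoint of its change? C4-C9 reaches half of its change at 44% of the stretch of the path in which the bonds change. Does the path come in one stretch or in several? The path has a single stage.

Look at C4-C9 once more: 50% into the stretch of the path in which the bonds change, the electronic energy at B3LYP-D3(BJ)/def2-SVP in the gas phase stands at 33.2 kcal/mol above the minimum at the reactant end of the path; C4-C9 is 2.24 Å long (bond order 0.43). The point at 50% of that stretch is not the path's end: its energy stands 29.5 kcal/mol above the minimum at the product end of the path. The step carries a reaction energy of 3.7 kcal/mol in electronic energy between the minima at the two ends of the path at B3LYP-D3(BJ)/def2-SVP in the gas phase.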